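Student: Which groups sit at the atoms that react in this step, and which bonds change from one side to the other?

Tutor: Start from the step as drawn, `C[c:3]1[n:8][n:2][cH:11][n:4][n:9]1.CO[C:5]#[C:6]C>>CO[C:5]1=[C:6](C)[C@@H:11]2[N:2]=[N:8][C@@:3]1(C)[N:9]=[N:4]2`. As drawn, from left to right, this step is a Diels-Alder reaction of an azine with an alkyne.

On the left stand two molecules. In the azine, C3 carries a methyl group and C11 carries a hydrogen. N8 and N9 are the neighbours of C3, and N2 and N4 are the neighbours of C11. This azine is a six-membered ring of two carbons and four nitrogens. In the alkyne, the triple bond joins C5 and C6; C5 carries a methoxy group and C6 carries a methyl group.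

On the right stands one bicyclic molecule. C3 and C11 are its bridgeheads, linked by three bridges of two atoms each: N8 and N2, N9 and N4, C5 and C6. Two bonds are new on this side: C3-C5 forms, and C11-C6 forms. No bond is gone. C5-C6 drops to a double bond. N8-N2 rises to a double bond, and N9-N4 rises to a double bond. C3-N8, C3-N9, N2-C11 and N4-C11 each drop to a single bond. C3 now has four neighbours: its methyl group, N8, N9 and C5. C11 has four as well: its hydrogen, N2, N4 and C6.

The two levels differ in how the energy is computed, not in the structures: the geometries are those of B3LYP-D3(BJ)/def2-SVP; reaction energies are differences between the separate, relaxed molecules of the two sides; all energies are electronic energies in the gas phase. At B3LYP-D3(BJ)/def2-SVP this step's reaction energy is -43.2 kcal/mol; at B3LYP-D3(BJ)/def2-TZVP it is -38.3 kcal/mol: the reaction energy shifts by +4.9 kcal/mol. Within the class, over 182 counted steps, the shift has its median at +5.2 kcal/mol; +4.1 kcal/mol to +6.1 kcal/mol holds eight of ten; among those counted, this step lies inside that span. For a further step in this class, the class's rule gives that step's reaction energy at B3LYP-D3(BJ)/def2-TZVP as the one at B3LYP-D3(BJ)/def2-SVP plus 5.2 kcal/mol; 1.1 kcal/mol is the margin (how far that span reaches from its median); it is the shift's spread that the margin measures: how near either level comes to the true value is another matter. For this step the rule yields -43.2 kcal/mol plus 5.2 kcal/mol, that is -38.0 kcal/mol, where B3LYP-D3(BJ)/def2-TZVP gives -38.3 kcal/mol; the difference, 0.3 kcal/mol, is inside the margin; without the median shift the two values lie 4.9 kcal/mol apart.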